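Bonds to make in `[CH:7]#[N+:2][CH2-:1].C[Si](C)(C)C[C:4]#[CH:8]>>C[Si](C)(C)C[C:4]1=[CH:8][CH2:1][N:2]=[CH:7]1`: C7-C4 and C1-C8. Two bonds form, and none is drawn as breaking. C4-C8 and N2-C7 are each drawn triple on the left and double on the right. C4 carries the trimethylsilylmethyl group on both sides of the arrow. C7 ends up joined to C4 and C1 to C8, so a ring closes through C4, C8, C1, N2 and C7, which makes five ring atoms in the product.

As drawn, from left to right, this step is a 1,3-dipolar cycloaddition of a nitrile ylide to an alkyne.

Working basis for these notes: the saddle point and the minima on both sides were optimised at B3LYP-D3(BJ)/def2-SVP, and every other level below is a single point on those structures. Open questions for my later self: how far does the barrier differ from level to level, and in which direction does each change of level take it? How far does the reaction energy differ?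

For the numbers, what follows is electronic energy at B3LYP-D3(BJ)/def2-SVP in the gas phase, with each barrier counted from the separated molecules, wherever nothing else is named.

Shifts come first. Two levels keep the functional of the geometry's level and change only the basis set. Here is the first of that pair. In electronic energy in the gas phase, the change from B3LYP-D3(BJ)/def2-SVP to B3LYP-D3(BJ)/6-31G(d)//B3LYP-D3(BJ)/def2-SVP lowers the barrier, counted from the separated molecules, by 1.5 kcal/mol. The second basis set gets the same treatment. In electronic energy in the gas phase, the change from B3LYP-D3(BJ)/def2-SVP to B3LYP-D3(BJ)/def2-TZVP//B3LYP-D3(BJ)/def2-SVP raises the barrier, counted from the separated molecules, by 1.5 kcal/mol.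

Next come three levels with other functionals, all on the same structures. Taking the first of them, in electronic energy in the gas phase, the change from B3LYP-D3(BJ)/def2-SVP to M06-2X/def2-TZVP//B3LYP-D3(BJ)/def2-SVP raises the barrier, counted from the separated molecules, by 2.9 kcal/mol. For the second, in electronic energy in the gas phase, the change from B3LYP-D3(BJ)/def2-SVP to ωB97M-V/def2-TZVP//B3LYP-D3(BJ)/def2-SVP raises the barrier, counted from the separated molecules, by 2.4 kcal/mol. The third keeps the basis set of the geometry's level. For this one, in electronic energy in the gas phase, the change from B3LYP-D3(BJ)/def2-SVP to ωB97X-D/def2-SVP//B3LYP-D3(BJ)/def2-SVP raises the barrier, counted from the separated molecules, by 2.5 kcal/mol.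

So how high does the saddle point stand at each level, in the same order? Keeping the structures of the saddle point and of the minima on both sides as B3LYP-D3(BJ)/def2-SVP gave them, the barrier in electronic energy above the separated molecules in the gas phase is 7.8 kcal/mol at B3LYP-D3(BJ)/def2-SVP, 6.3 kcal/mol at B3LYP-D3(BJ)/6-31G(d), 9.3 kcal/mol at B3LYP-D3(BJ)/def2-TZVP, 10.7 kcal/mol at M06-2X/def2-TZVP, 10.2 kcal/mol at ωB97M-V/def2-TZVP and 10.3 kcal/mol at ωB97X-D/def2-SVP.

Now the two ends of the path, level by level, in that order again. The geometry's own level opens the series with a reaction energy of -91.2 kcal/mol at B3LYP-D3(BJ)/def2-SVP in the gas phase, in electronic energy, between the separate, relaxed molecules of the two sides. The two basis set changes come next, starting with a reaction energy of -95.4 kcal/mol at B3LYP-D3(BJ)/6-31G(d)//B3LYP-D3(BJ)/def2-SVP in the gas phase, in electronic energy, between the separate, relaxed molecules of the two sides. Its partner in that pair gives a reaction energy of -85.9 kcal/mol at B3LYP-D3(BJ)/def2-TZVP//B3LYP-D3(BJ)/def2-SVP in the gas phase, in electronic energy, between the separate, relaxed molecules of the two sides. Among the other functionals, the calculation has a reaction energy of -89.1 kcal/mol at M06-2X/def2-TZVP//B3LYP-D3(BJ)/def2-SVP in the gas phase, in electronic energy, between the separate, relaxed molecules of the two sides. Then comes a reaction energy of -93.7 kcal/mol at ωB97M-V/def2-TZVP//B3LYP-D3(BJ)/def2-SVP in the gas phase, in electronic energy, between the separate, relaxed molecules of the two sides. The series closes with a reaction energy of -98.7 kcal/mol at ωB97X-D/def2-SVP//B3LYP-D3(BJ)/def2-SVP in the gas phase, in electronic energy, between the separate, relaxed molecules of the two sides.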